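What changes between these two molecules, bond by bond, and what sits at the atoms involved?

Begin with the groups on and next to the reacting atoms in the drawing: `CCC(=O)[C:8](=[CH2:4])[CH2:9][N+:1](C)(C)[O-:3]>>CCC(=O)[C:8]([CH2:4][O:3][N:1](C)C)=[CH2:9]`.

The step drawn here, read from left to right, is a [2,3]-Meisenheimer rearrangement of an allylic amine oxide.

Read from O3, the reacting atoms form a chain through N1, C9 and C8 to C4. On the left, O3 bears the formal negative charge and N1 the formal positive charge, and two methyl groups also sit on N1. C9 is a methylene carbon bonded to N1 and to C8. C8 carries the ketone group, whose carbonyl carbon also bears an ethyl group, and C4 is the methylene end of the double bond to C8. The left-hand molecule is overall neutral, with its two opposite formal charges on neighbouring atoms.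

On the right stands an isomer with no formal charges, a hydroxylamine derivative in which O3 links N1 to C4. The new bond on the product side is C4-O3, which forms between the oxygen and the methylene end. C9-N1 breaks, and C9 becomes the methylene end of the product. C4-C8 drops to a single bond. C8-C9 rises to a double bond.

A single level serves throughout, B3LYP-D3(BJ)/def2-SVP in the gas phase, for geometries and harmonic frequencies too; the class is one in which one molecule becomes another; each reaction energy is the difference between the reactant and the product, each at its lowest located minimum: what the product side has, less what the reactant side has. In electronic energy the reaction energy is -13.8 kcal/mol, with zero-point energy -14.6 kcal/mol: this step's correction comes to -0.8 kcal/mol. Every vibration keeps some energy even at absolute zero, its zero-point energy, and the correction is the change of that energy; as many molecules leave as entered, and what changes is how stiff the vibrations are. Over 17,607 computed steps of every class in which one molecule becomes another (up to 26 non-hydrogen atoms), the median correction is 0.0 kcal/mol, four in five from -0.9 kcal/mol to +1.9 kcal/mol; without a class to go by, the rule by the count of molecules gives the estimate: the electronic reaction energy itself, with a margin of 1.9 kcal/mol. Taken by itself, this class has 91 counted steps with a median correction of -0.6 kcal/mol, and -1.0 kcal/mol to -0.1 kcal/mol holds four in five; this step lies inside that range. With the class known, take 0.6 kcal/mol off a further step's electronic reaction energy to get the one with zero-point energy, with a margin of 0.5 kcal/mol, that range's farthest reach from its median, which covers at least four in five of the counted steps; such a margin covers the correction alone and says nothing of how accurate either reaction energy is; this class's margin exceeds half of its median correction (0.5 kcal/mol against 0.6 kcal/mol): four in five counted steps are corrected the same way, by anything from -1.0 kcal/mol to -0.1 kcal/mol, so the class's rule gives the sign rather than the amount. This step by the count of molecules: -13.8 kcal/mol unchanged, against -14.6 kcal/mol from the calculation, a gap of 0.8 kcal/mol, inside the count's margin of 1.9 kcal/mol. With the class's median instead, -13.8 kcal/mol less 0.6 kcal/mol makes -14.4 kcal/mol, 0.2 kcal/mol away from the computed -14.6 kcal/mol, inside the class's margin of 0.5 kcal/mol; the nearer estimate is the class's.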